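How high is the barrier when acetamide meets isocyanic acid, and what margin should I keep on a further step like it?

The ring of four reacting atoms at the saddle point belongs to this reaction: `C[C:9](=O)[NH2:8].N=[C:4]=[O:2]>>[H]/N=[C:4](\[O:2][C:9](C)=O)[NH2:8]`. A carbon-nitrogen bond forms, a carbon-oxygen bond forms, a carbon-nitrogen bond breaks and a carbon-oxygen double bond becomes a single bond: this pattern the step shares with the other members of its class, steps that start from two molecules, all from a public data set, all recomputed at one level. In the steps of one class the same bonds change and the same ones share an atom; the members have at most 10 non-hydrogen atoms.

Start on the left of the arrow. One molecule is acetamide: its carbonyl carbon C9 bears a methyl group, a doubly bonded oxygen and the amino nitrogen N8, and N8 carries two hydrogens. The other is isocyanic acid: its central carbon C4 stands between O2, joined by a double bond, and a nitrogen with one hydrogen, joined by a double bond as well. Two of the ring atoms, N8 and C9, belong to acetamide; the remaining two, C4 and O2, belong to isocyanic acid.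

Now read across the arrow. On the nitrogen side, C4-N8 forms and C9-N8 breaks, which hands the amino group from C9 to C4. On the oxygen side, C9-O2 forms, and C4-O2 drops to a single bond. In the product, O2 links C4 and C9 through two single bonds. C4 now bears O2, the amino group and the doubly bonded nitrogen with its hydrogen, and C9 bears the methyl group, its doubly bonded oxygen and O2.

Measured from the separated molecules, the two barriers share one level, B3LYP-D3(BJ)/def2-SVP, which also gave geometries and harmonic frequencies; each gas counts as ideal, 1 atm, 298.15 K; in this class two molecules meet at the saddle point. From electronic to Gibbs free energy a barrier adds three changes: zero-point energy, thermal enthalpy, and entropy times minus the temperature. For this step the calculation gives 34.5 kcal/mol in electronic energy and 50.3 kcal/mol in free energy: its correction is +15.8 kcal/mol. The entropy term alone comes to +14.2 kcal/mol: at the saddle point two molecules move as one unit, and free motion has turned into vibration. Four in five of 120 counted steps of the class show a correction from +11.8 kcal/mol to +15.4 kcal/mol, median +14.0 kcal/mol; this step's correction lies over that range. The rule to carry over: electronic barrier plus 14.0 kcal/mol gives the barrier in free energy, within 2.2 kcal/mol for at least four in five counted steps. This step's own sum, 48.5 kcal/mol, misses the computed 50.3 kcal/mol by 1.8 kcal/mol: inside the margin; the margin is the longer of that range's two sides from the median, so a step beyond the end nearer the median can still lie inside it.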